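Two bonds have to be made in `C/[CH:2]=[N+:9](/C)[O-:4].c1cc(C[C:8]#[CH:6])co1>>C[C@H:2]1[N:9](C)[O:4][C:8](Cc2ccoc2)=[CH:6]1`: C2-C6 and O4-C8. No bond breaks as drawn. In the left-hand molecule, C2 carries a methyl group and one hydrogen and is double-bonded to N9, which bears a second methyl group, a formal positive charge and O4 with its formal negative charge. In the alkyne, C6 is the terminal carbon with its hydrogen, and C8 carries the methylene group that leads to the furan ring. C2-N9 drops to a single bond, and C6-C8 drops to a double bond. In the product, C2 is bonded to C6 and O4 to C8, the formal charges on N9 and O4 are gone, and a new ring of five atoms holds C2, N9, O4, C8 and C6.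

The step drawn here, read from left to right, is a 1,3-dipolar cycloaddition of a nitrone to an alkyne.

The saddle point of this step and the minima on both sides were optimised at B3LYP-D3(BJ)/def2-SVP, and every other level here is a single point on those geometries. At that saddle point the reacting atoms form a ring of five atoms. Two questions stay open. How high is the barrier at each level? And what does each level give for the reaction energy?

Unless something else is named, an energy here is an electronic energy at B3LYP-D3(BJ)/def2-SVP in the gas phase, and a barrier is counted from the separated molecules. The optimised saddle point itself comes with a 7.5 kcal/mol barrier at B3LYP-D3(BJ)/def2-SVP in the gas phase, in electronic energy, above the separated molecules. A single point on the same structures gives a 14.7 kcal/mol barrier at B3LYP/6-31G(d)//B3LYP-D3(BJ)/def2-SVP in the gas phase, in electronic energy, above the separated molecules. The next single point delivers a 15.4 kcal/mol barrier at B3LYP/def2-SVP//B3LYP-D3(BJ)/def2-SVP in the gas phase, in electronic energy, above the separated molecules. A third brings an 11.5 kcal/mol barrier at PBE0-D3(BJ)/def2-TZVP//B3LYP-D3(BJ)/def2-SVP in the gas phase, in electronic energy, above the separated molecules. The fourth and closing single point brings a 10.5 kcal/mol barrier at ωB97X-D/def2-SVP//B3LYP-D3(BJ)/def2-SVP in the gas phase, in electronic energy, above the separated molecules.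

Now the other end of the path, where the product stands against the two starting molecules. The geometry's own level assigns the step a -51.0 kcal/mol reaction energy at B3LYP-D3(BJ)/def2-SVP in the gas phase, in electronic energy, between the separate, relaxed molecules of the two sides. The single points, in the same sequence, begin with a -46.4 kcal/mol reaction energy at B3LYP/6-31G(d)//B3LYP-D3(BJ)/def2-SVP in the gas phase, in electronic energy, between the separate, relaxed molecules of the two sides. Next comes a -44.3 kcal/mol reaction energy at B3LYP/def2-SVP//B3LYP-D3(BJ)/def2-SVP in the gas phase, in electronic energy, between the separate, relaxed molecules of the two sides. The third entry is a -52.4 kcal/mol reaction energy at PBE0-D3(BJ)/def2-TZVP//B3LYP-D3(BJ)/def2-SVP in the gas phase, in electronic energy, between the separate, relaxed molecules of the two sides. The fourth is a -56.0 kcal/mol reaction energy at ωB97X-D/def2-SVP//B3LYP-D3(BJ)/def2-SVP in the gas phase, in electronic energy, between the separate, relaxed molecules of the two sides.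

Each single-point barrier can now be set against the barrier at the geometry's own level, in the same sequence. To begin with, going from B3LYP-D3(BJ)/def2-SVP to B3LYP/6-31G(d)//B3LYP-D3(BJ)/def2-SVP, in electronic energy in the gas phase, raises the barrier, counted from the separated molecules, by 7.2 kcal/mol. Next, going from B3LYP-D3(BJ)/def2-SVP to B3LYP/def2-SVP//B3LYP-D3(BJ)/def2-SVP, in electronic energy in the gas phase, raises the barrier, counted from the separated molecules, by 7.9 kcal/mol. Third, going from B3LYP-D3(BJ)/def2-SVP to PBE0-D3(BJ)/def2-TZVP//B3LYP-D3(BJ)/def2-SVP, in electronic energy in the gas phase, raises the barrier, counted from the separated molecules, by 4.0 kcal/mol. Finally, going from B3LYP-D3(BJ)/def2-SVP to ωB97X-D/def2-SVP//B3LYP-D3(BJ)/def2-SVP, in electronic energy in the gas phase, raises the barrier, counted from the separated molecules, by 3.0 kcal/mol.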